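Take the reaction as drawn: `C/[CH:7]=[S+:5]/[O-:4].N#CC[C:8]1=[CH:6]CCCC1>>C[C@@H:7]1[S:5][O:4][C@@H:6]2CCCC[C@:8]12CC#N`. What sits on the reacting atoms? On the left, C7 carries a methyl group and one hydrogen and is double-bonded to S5, which bears a formal positive charge; S5 also holds O4, which bears a formal negative charge. On the right, C8 and C6 are the two carbons of a double bond inside a six-membered carbocycle; C8 carries a methylene link to a cyano group, and C6 carries one hydrogen. The step drawn here, read from left to right, is a 1,3-dipolar cycloaddition of a sulfine (a thiocarbonyl oxide) to an alkene. The ring that holds the reacting double bond sits under the dipole's middle atom, and the group on that ring's reacting carbon points away from that atom; this sulfine has two forms, and this step starts from the one with the larger group on carbon across from the oxygen; its barrier and reaction energy count from that form alone. Which bonds change, then? Two bonds form: C7-C8 joins the sulfine's carbon to the alkene carbon with the cyano-bearing chain, and O4-C6 joins the sulfine's oxygen to the alkene carbon with the hydrogen. C7-S5 drops to a single bond, and C8-C6 drops to a single bond. What stands on the right of the arrow? A five-membered ring of one sulfur, one oxygen and three carbons, sharing a carbon-carbon bond with the six-membered carbocycle and carrying no formal charge. The drawing specifies the configuration at C7, C6 and C8. Barriers are told in electronic energy, at B3LYP-D3(BJ)/def2-SVP; each barrier stands above the separated molecules; nothing was optimised in a solvent model: the gas-phase geometries are kept, and the energy in such a model is computed on them as they are. The barrier of this step is 11.2 kcal/mol in the gas phase, 12.8 kcal/mol in a conductor-like polarizable continuum model of acetonitrile, and the shift is +1.6 kcal/mol. Among the steps counted for the class, 492 in all, the shift of the barrier has +2.5 kcal/mol as its median and +1.2 kcal/mol to +3.6 kcal/mol as the span of eight in ten; this step does not belong to those counted and lies within that span. As for a further step of this class, the barrier in the conductor-like model of acetonitrile is estimated as the one in the gas phase plus 2.5 kcal/mol, plus or minus 1.3 kcal/mol, the farthest that the span runs from its median; such a margin leaves the continuum model's own error aside; more than half of the median shift is margin here (1.3 kcal/mol of 2.5 kcal/mol): the direction carries to a further step, the size much less so. On the present step 11.2 kcal/mol plus 2.5 kcal/mol comes out at 13.7 kcal/mol; the calculation in the conductor-like model of acetonitrile gives 12.8 kcal/mol; the two lie 0.9 kcal/mol apart, inside the margin; with nothing added the gap would be 1.6 kcal/mol. Oxidised sulfur needs a larger basis than def2-SVP. This step's gas-phase barrier is better taken from ωB97M-V/def2-TZVP, which on the same geometries gives 22.9 kcal/mol.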